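We start with what sits on the reacting atoms of `COC(=O)[N-:9]/[N+:5](C)=[N:8]/C.CC[C:7]#[CH:4]>>CC[C:7]1=[CH:4][N:8](C)[N:5](C)[N:9]1C(=O)OC`. N9 carries the methoxycarbonyl group and a formal negative charge. N5 carries a methyl group and a formal positive charge, and N8 carries a methyl group as well. On the alkyne, C7 bears the ethyl group and C4 bears a hydrogen. N8-C4 and N9-C7 are the two new bonds, and N8-N5 drops to a single bond. We draw the product as a ring of five atoms.

As drawn, from left to right, this step is a 1,3-dipolar cycloaddition of an azimine to an alkyne.

What would we expect from these structures? The forecaster reasoned that the dipole would donate into the acceptor orbital of the alkyne. It expected the carbonyl to temper the negative charge on N9. The forecaster thought that a lone ethyl group would leave the acceptor orbital of the alkyne fairly high. The forecaster judged that putting N9 on C7 would carry a penalty. It expected the electronic match of those two atoms to offset that penalty. The barrier should then lie clearly below that of an alkyl azide with a plain alkyne. For the energy of the whole step, two strong sigma bonds should replace the alkyne pi bond and the weak nitrogen-nitrogen pi bond. It expected the weak single bonds of three adjacent nitrogens and the lost delocalization of the dipole to hold the energy release below that of azide additions. The step should still run strongly downhill.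

Now we need a convention: the level is ωB97M-V/def2-TZVP//B3LYP-D3(BJ)/def2-SVP in the gas phase and the energies are given in electronic energy, unless something else is named; a barrier is counted from the separated molecules. For the climb to the saddle point, the calculation gives an 11.6 kcal/mol barrier in electronic energy above the separated molecules at ωB97M-V/def2-TZVP//B3LYP-D3(BJ)/def2-SVP in the gas phase. The blind forecast of 17.0 kcal/mol for the barrier in electronic energy above the separated molecules at ωB97M-V/def2-TZVP//B3LYP-D3(BJ)/def2-SVP in the gas phase lies 5.4 kcal/mol over the calculated value.

Where do we start counting? The partners can stand apart, or they can sit in their complex. Counting from that complex, we arrive at a 19.2 kcal/mol barrier in electronic energy above the complex of the two partners at ωB97M-V/def2-TZVP//B3LYP-D3(BJ)/def2-SVP in the gas phase. How far apart do the two zeros lie? Counted from the complex of the two partners the barrier in electronic energy at B3LYP-D3(BJ)/def2-SVP in the gas phase is 9.9 kcal/mol higher than counted from the separated molecules. Keep basis-set superposition in mind: with a double-zeta basis, partners that sit close use each other's basis functions, so the complex and the saddle point both come out a few kcal/mol too low relative to the separated molecules.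

Now we hold the structures and change the method. Side by side, keeping the structures of the saddle point and of the minima on both sides as B3LYP-D3(BJ)/def2-SVP gave them, the barrier in electronic energy above the separated molecules in the gas phase is 5.5 kcal/mol at B3LYP-D3(BJ)/def2-SVP, 10.9 kcal/mol at B3LYP-D3(BJ)/def2-TZVP, 4.5 kcal/mol at PBE0-D3(BJ)/def2-SVP and 11.6 kcal/mol at ωB97M-V/def2-TZVP. For the basis set, in electronic energy in the gas phase, the change from B3LYP-D3(BJ)/def2-SVP to B3LYP-D3(BJ)/def2-TZVP//B3LYP-D3(BJ)/def2-SVP raises the barrier, counted from the separated molecules, by 5.4 kcal/mol. For the functional, in electronic energy in the gas phase, the change from B3LYP-D3(BJ)/def2-SVP to PBE0-D3(BJ)/def2-SVP//B3LYP-D3(BJ)/def2-SVP moves the barrier, counted from the separated molecules, by 1.0 kcal/mol, which counts as about the same.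

Where does the step lead? The path ends with a reaction energy of -48.0 kcal/mol in electronic energy between the minima at the two ends of the path at ωB97M-V/def2-TZVP//B3LYP-D3(BJ)/def2-SVP in the gas phase. The geometry's own method gives a reaction energy of -47.8 kcal/mol in electronic energy between the minima at the two ends of the path at B3LYP-D3(BJ)/def2-SVP in the gas phase. The separate molecules show a reaction energy of -62.8 kcal/mol in electronic energy between the separate, relaxed molecules of the two sides at ωB97M-V/def2-TZVP//B3LYP-D3(BJ)/def2-SVP in the gas phase. As to the energy of the whole step, the blind forecast of -42.0 kcal/mol for the reaction energy in electronic energy between the separate, relaxed molecules of the two sides at ωB97M-V/def2-TZVP//B3LYP-D3(BJ)/def2-SVP in the gas phase lies 20.8 kcal/mol over the calculated value.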